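`C[Se@:9]([CH2:8][C:6](F)=[CH2:4])=[O:7]`

Which number is the barrier of this selenium rearrangement, when one saddle point can be quoted in several ways?

Take the ring of five atoms in which the bonds change, Se9, O7, C4, C6 and C8, and read it off the reaction: `C[Se@:9]([CH2:8][C:6](F)=[CH2:4])=[O:7]>>C[Se:9][O:7][CH2:4][C:6](F)=[CH2:8]`. The step drawn here, read from left to right, is a [2,3]-sigmatropic rearrangement of an allylic sulfoxide or selenoxide (the Mislow-Evans type). On the left, Se9 carries a methyl group, the doubly bonded O7 and the carbon chain through C8. Fluorine stands on C6, between C8 and the terminal methylene C4. The drawing tells us which bonds change. C4-O7 forms and C8-Se9 breaks. C6-C8 rises to a double bond, C4-C6 drops to a single bond, and Se9-O7 drops to a single bond.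

Now the open questions. How high is the saddle point above the reactant, and how far does that height depend on the kind of energy named? Where does the step end?

We need a convention before any height can be named: the level is ωB97M-V/def2-TZVP//B3LYP-D3(BJ)/def2-SVP in the gas phase, the energies are given in electronic energy and a barrier is counted from the reactant at its lowest located minimum, unless something else is named. On that convention the rearrangement has a barrier of 19.3 kcal/mol in electronic energy above the reactant at its lowest located minimum at ωB97M-V/def2-TZVP//B3LYP-D3(BJ)/def2-SVP in the gas phase. This bare electronic figure is our starting point, and we can now walk through the other kinds in turn. Next comes a barrier of 18.9 kcal/mol in electronic energy with zero-point energy above the reactant at its lowest located minimum at ωB97M-V/def2-TZVP//B3LYP-D3(BJ)/def2-SVP in the gas phase. The same saddle point also carries a barrier of 18.4 kcal/mol in enthalpy above the reactant at its lowest located minimum at ωB97M-V/def2-TZVP//B3LYP-D3(BJ)/def2-SVP in the gas phase.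

The free energy of activation is the difference in Gibbs free energy between the saddle point and the reactant, the quantity that enters the rate of a step. For this rearrangement the calculation finds a barrier of 20.0 kcal/mol in free energy (harmonic, 1 atm) above the reactant at its lowest located minimum at ωB97M-V/def2-TZVP//B3LYP-D3(BJ)/def2-SVP in the gas phase. With the other standard state, the step shows a barrier of 20.0 kcal/mol in free energy (harmonic, 1 M) above the reactant at its lowest located minimum at ωB97M-V/def2-TZVP//B3LYP-D3(BJ)/def2-SVP in the gas phase.

The treatment of the low modes comes next. Treated that way, the step has a barrier of 19.5 kcal/mol in free energy (low modes after Grimme, 1 atm) above the reactant at its lowest located minimum at ωB97M-V/def2-TZVP//B3LYP-D3(BJ)/def2-SVP in the gas phase. With the second standard state again, it has a barrier of 19.5 kcal/mol in free energy (low modes after Grimme, 1 M) above the reactant at its lowest located minimum at ωB97M-V/def2-TZVP//B3LYP-D3(BJ)/def2-SVP in the gas phase.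

That leaves the far end of the path. The step ends with a -14.2 kcal/mol reaction energy in electronic energy between the minima at the two ends of the path at ωB97M-V/def2-TZVP//B3LYP-D3(BJ)/def2-SVP in the gas phase. The path also has a -17.6 kcal/mol reaction energy in electronic energy between the minima at the two ends of the path at B3LYP-D3(BJ)/def2-SVP in the gas phase.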